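`CC[C@@H:4](C)[c:2]1[n:9][o:6][c:5](=O)[o:1]1`

What does putting a 2-methoxyphenyl group in place of the ethyl group on C4 do to the barrier and the transition state of this reaction? The ethyl member is drawn as `CC[C@@H:4](C)[c:2]1[n:9][o:6][c:5](=O)[o:1]1>>CC[C@@H:4](C)[N:9]=[C:2]=[O:1].O=[C:5]=[O:6]`. Its reactant holds a five-membered ring. In that ring C2 is bonded to N9 and O1, N9 is bonded to O6, and C5 joins O6 to O1 and carries a carbonyl oxygen. Outside the ring, C2 bears C4, and C4 bears a hydrogen, a methyl group and the ethyl group. In the 2-methoxyphenyl member, `COc1ccccc1[C@H:4](C)[c:2]1[n:9][o:6][c:5](=O)[o:1]1`, the 2-methoxyphenyl group stands on C4 in place of the ethyl group. The change sits on C4, an atom that gains one bond and loses another: C4-N9 forms and C4-C2 breaks. N9-O6 and C5-O1 break in the same step, and carbon dioxide leaves.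

The forecaster reasoned that positive charge would gather on C4 as it moved from C2 to N9. It thought that the alkyl groups of the ethyl member could offer only weak donation. It reasoned that an aryl ring on C4 could spread the charge through its pi system and that the methoxy group would strengthen this donation. The forecaster expected the 2-methoxyphenyl member to have the lower barrier. It reasoned that the gap would stay moderate because the ring bonds would break in both members alike.

Barriers are counted from the reactant at its lowest located minimum; unless something else is named they are given in electronic energy, in the gas phase, at ωB97M-V/def2-TZVP//B3LYP-D3(BJ)/def2-SVP. The blind forecast that the 2-methoxyphenyl member would have the lower barrier does not hold: the barrier in electronic energy above the reactant at its lowest located minimum at ωB97M-V/def2-TZVP//B3LYP-D3(BJ)/def2-SVP in the gas phase for the ethyl member, 40.9 kcal/mol, is lower than that for the 2-methoxyphenyl member, 42.3 kcal/mol. On the size of the gap, the blind forecast of 2.5 kcal/mol for the gap by which the 2-methoxyphenyl member would lie below the other, both barriers taken in electronic energy above the reactant at its lowest located minimum at ωB97M-V/def2-TZVP//B3LYP-D3(BJ)/def2-SVP in the gas phase, came out 3.9 kcal/mol too large. Set side by side, the barrier in electronic energy above the reactant at its lowest located minimum at ωB97M-V/def2-TZVP//B3LYP-D3(BJ)/def2-SVP in the gas phase of the 2-methoxyphenyl member lies 1.4 kcal/mol above that of the ethyl member.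

Bond orders are Wiberg bond orders in the IAO basis and charges are IAO charges, at B3LYP-D3(BJ)/def2-SVP. The bonds at C4 are the ones to ask about next, along with the two ring bonds. The optimised structure shows C4-N9 at 2.22 Å and C4-C2 at 1.58 Å and N9-O6 at 1.94 Å and C5-O1 at 2.15 Å at the transition state of the ethyl member. Its counterpart has C4-N9 at 2.23 Å and C4-C2 at 1.59 Å and N9-O6 at 1.95 Å and C5-O1 at 2.10 Å at the transition state of the 2-methoxyphenyl member. The two members are about the same in the C4-N9 distance, the C4-C2 distance, the N9-O6 distance, the charge on C4, the charge on C2, the charge on N9, the charge on O6, the charge on C5 and the charge on O1, all at the transition state. The one bond outside that list is C5-O1, and C5-O1 at the transition state of the ethyl member, 2.15 Å, is longer than that bond at the transition state of the 2-methoxyphenyl member, 2.10 Å.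

Each member's breaking ring bonds can then be set against the two bonds at C4. For N9-O6, N9-O6 is further along than C4-N9 at the transition state of the ethyl member, and at the transition state of the ethyl member, C4-C2 is less advanced than N9-O6. Likewise, at the transition state of the 2-methoxyphenyl member, C4-N9 is less advanced than N9-O6, and at the transition state of the 2-methoxyphenyl member, C4-C2 is less advanced than N9-O6. For C5-O1, C5-O1 is further along than C4-N9 at the transition state of the ethyl member, and at the transition state of the ethyl member, C5-O1 is further along than C4-C2. Also, C5-O1 is further along than C4-N9 at the transition state of the 2-methoxyphenyl member, and C5-O1 is further along than C4-C2 at the transition state of the 2-methoxyphenyl member. Along the path, the transition state is central in both members.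

Where the step ends, the reaction energy in electronic energy between the separate, relaxed molecules of the two sides at ωB97M-V/def2-TZVP//B3LYP-D3(BJ)/def2-SVP in the gas phase for the ethyl member, -37.0 kcal/mol, and that for the 2-methoxyphenyl member, -36.8 kcal/mol, are about the same. The barrier in electronic energy above the reactant at its lowest located minimum at B3LYP-D3(BJ)/def2-SVP in the gas phase for the ethyl member, 36.8 kcal/mol, and that for the 2-methoxyphenyl member, 37.3 kcal/mol, are about the same.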